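At the reactant end of the path, `CN(C)C(=O)c1ccc([C:10]2=[CH:7][C:3](=[O:2])[C:8](=[O:1])[O:5]2)cc1` holds a five-membered ring with every one of its bonds intact. Going round that ring one meets O5, C8, C3, C7 and C10, and then O5 again. C8 carries the exocyclic oxygen O1 and C3 carries the exocyclic oxygen O2, each by a double bond; C7 bears a single hydrogen and is double bonded to C10; C10 also holds the benzene ring, whose opposite position bears the dimethylamide group. The reaction as drawn is `CN(C)C(=O)c1ccc([C:10]2=[CH:7][C:3](=[O:2])[C:8](=[O:1])[O:5]2)cc1>>CN(C)C(=O)c1ccc([C:10]([CH:7]=[C:3]=[O:2])=[O:5])cc1.[C-:8]#[O+:1]`. The step drawn here, read from left to right, is a loss of carbon monoxide from a furan-2,3-dione to an alpha-oxoketene.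

The drawing names two bonds that break, O5-C8 and C8-C3, and both of them end at C8. C8 therefore leaves the ring with O1 as `[C-]#[O+]`, and what stays behind is the open chain `CN(C)C(=O)c1ccc([C:10](=[O:5])[CH:7]=[C:3]=[O:2])cc1`. In that chain O5-C10 rises to a double bond, C3-C7 rises to a double bond and C7-C10 drops to a single bond; in the carbon monoxide C8-O1 rises to a triple bond. Two matters remain open at this stage: the place of the transition state on the path, and the order in which the two breaking bonds give way.

Barriers are counted from the minimum at the reactant end of the path; unless something else is named they are given in electronic energy, in the gas phase, at B3LYP-D3(BJ)/def2-SVP. Charges are IAO charges and bond orders are Wiberg bond orders in the IAO basis. The atoms to watch are C8 and its two neighbours in the ring, O5 and C3: at 2% of the stretch of the path in which the bonds change the electronic energy at B3LYP-D3(BJ)/def2-SVP in the gas phase is 5.8 kcal/mol above the minimum at the reactant end of the path, with O5-C8 at 1.48 Å (bond order 0.87), C8-C3 at 1.62 Å (0.83).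

Where does the transition state lie? The transition state comes at 49% of the stretch of the path in which the bonds change. The climb to that saddle point is a barrier in electronic energy above the minimum at the reactant end of the path at B3LYP-D3(BJ)/def2-SVP in the gas phase that comes to 28.4 kcal/mol. Beside it stands a barrier in electronic energy above the minimum at the reactant end of the path at ωB97M-V/def2-TZVP//B3LYP-D3(BJ)/def2-SVP in the gas phase that comes to 28.0 kcal/mol. How far have the two breaking bonds come there? The two breaking bonds have made 67% of their change in bond order at the transition state, on average: by that measure (under 40% early, over 60% late) it is late; where it lies on the way, in per cent of the stretch, is another measure. Do the bonds change together or one after the other? Along the path C8-C3 lags behind O5-C8. Taken bond by bond, O5-C8 reaches half of its change at 26% of the stretch of the path in which the bonds change, and C8-C3 reaches half of its change at 43% of that stretch. The path has a single stage.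

C8 and its neighbours O5 and C3 are the atoms to read again: at 98% of the stretch of the path in which the bonds change the electronic energy at B3LYP-D3(BJ)/def2-SVP in the gas phase is 23.3 kcal/mol above the minimum at the reactant end of the path, with O5-C8 at 2.48 Å (bond order 0.07), C8-C3 at 2.71 Å (0.05). The point at 98% of that stretch is not the path's end: its energy stands 4.2 kcal/mol above the minimum at the product end of the path. The step as a whole carries a reaction energy of 19.1 kcal/mol in electronic energy between the minima at the two ends of the path at B3LYP-D3(BJ)/def2-SVP in the gas phase.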